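`FC(F)c1ccc([C:8]#[N+:6][S-:5])cc1.Br[C:9]#[CH:1]`

I start with what sits on the reacting atoms. C8 carries the aryl ring with its difluoromethyl group. C8 is triply bonded to N6, and N6 is bonded to S5. N6 bears a formal positive charge and S5 a formal negative one. In the other reactant, C9 carries the bromine and C1 carries a hydrogen, with a triple bond between them. I write the step out: `FC(F)c1ccc([C:8]#[N+:6][S-:5])cc1.Br[C:9]#[CH:1]>>FC(F)c1ccc(-[c:8]2[n:6][s:5][c:9](Br)[cH:1]2)cc1`. The bonds I must make are C8-C1 and S5-C9. The product holds a five-membered ring. The step drawn here, read from left to right, is a 1,3-dipolar cycloaddition of a nitrile sulfide to an alkyne.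

Before any number, I take up the forecaster's reasoning. The forecaster judged this dipole poorly stabilized, with a weak nitrogen-sulfur bond and considerable charge separation. The forecaster reasoned that such a dipole should react readily. The forecaster expected the reaction energy to come from trading two pi bonds for two sigma bonds and from replacing a charge-separated dipole with an isothiazole ring.

Now I need a height for the saddle point. Barriers are counted from the separated molecules; unless something else is named they are given in electronic energy, in the gas phase, at ωB97M-V/def2-TZVP//B3LYP-D3(BJ)/def2-SVP. The calculation gives a barrier in electronic energy above the separated molecules at ωB97M-V/def2-TZVP//B3LYP-D3(BJ)/def2-SVP in the gas phase that comes to 12.0 kcal/mol. The blind forecast of 13.0 kcal/mol for the barrier in electronic energy above the separated molecules at ωB97M-V/def2-TZVP//B3LYP-D3(BJ)/def2-SVP in the gas phase lies 1.0 kcal/mol over the calculated value and counts as a hit.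

I commit to that bare electronic number and change the kind of energy, one move at a time. Adding the vibrational zero point, I get a barrier in electronic energy with zero-point energy above the separated molecules at ωB97M-V/def2-TZVP//B3LYP-D3(BJ)/def2-SVP in the gas phase that comes to 12.2 kcal/mol. Enthalpy brings a barrier in enthalpy above the separated molecules at ωB97M-V/def2-TZVP//B3LYP-D3(BJ)/def2-SVP in the gas phase that comes to 12.0 kcal/mol. The free energy of activation is the enthalpy of activation minus the temperature times the entropy of activation. Here I find a barrier in free energy (harmonic, 1 atm) above the separated molecules at ωB97M-V/def2-TZVP//B3LYP-D3(BJ)/def2-SVP in the gas phase that comes to 21.8 kcal/mol. Treating the low modes differently, I arrive at a barrier in free energy (low modes after Grimme, 1 atm) above the separated molecules at ωB97M-V/def2-TZVP//B3LYP-D3(BJ)/def2-SVP in the gas phase that comes to 23.2 kcal/mol. Changing the standard state instead, I have a barrier in free energy (harmonic, 1 M) above the separated molecules at ωB97M-V/def2-TZVP//B3LYP-D3(BJ)/def2-SVP in the gas phase that comes to 19.9 kcal/mol. With both changes made, I note a barrier in free energy (low modes after Grimme, 1 M) above the separated molecules at ωB97M-V/def2-TZVP//B3LYP-D3(BJ)/def2-SVP in the gas phase that comes to 21.3 kcal/mol.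

Next I keep the structures and change the method. On the geometries optimised at B3LYP-D3(BJ)/def2-SVP, the saddle point's and those of the minima on both sides, the barrier in electronic energy above the separated molecules in the gas phase comes to 8.6 kcal/mol at B3LYP-D3(BJ)/def2-SVP, 15.7 kcal/mol at B3LYP/6-31G(d), 12.5 kcal/mol at ωB97X-D/def2-SVP, 13.9 kcal/mol at ωB97X-D/def2-TZVP and 12.0 kcal/mol at ωB97M-V/def2-TZVP. I compare each against the level of the geometry. First, in electronic energy in the gas phase, the change from B3LYP-D3(BJ)/def2-SVP to B3LYP/6-31G(d)//B3LYP-D3(BJ)/def2-SVP raises the barrier, counted from the separated molecules, by 7.1 kcal/mol. Then, in electronic energy in the gas phase, the change from B3LYP-D3(BJ)/def2-SVP to ωB97X-D/def2-SVP//B3LYP-D3(BJ)/def2-SVP raises the barrier, counted from the separated molecules, by 3.9 kcal/mol. Finally, in electronic energy in the gas phase, the change from B3LYP-D3(BJ)/def2-SVP to ωB97X-D/def2-TZVP//B3LYP-D3(BJ)/def2-SVP raises the barrier, counted from the separated molecules, by 5.3 kcal/mol.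

Now I follow the step to its end. The step delivers a reaction energy of -91.3 kcal/mol in electronic energy between the separate, relaxed molecules of the two sides at ωB97M-V/def2-TZVP//B3LYP-D3(BJ)/def2-SVP in the gas phase. On the energy of the whole step, the blind forecast of -76.0 kcal/mol for the reaction energy in electronic energy between the separate, relaxed molecules of the two sides at ωB97M-V/def2-TZVP//B3LYP-D3(BJ)/def2-SVP in the gas phase lies 15.3 kcal/mol over the calculated value. The path has a reaction energy of -86.3 kcal/mol in electronic energy between the minima at the two ends of the path at ωB97M-V/def2-TZVP//B3LYP-D3(BJ)/def2-SVP in the gas phase. I also record a reaction energy of -77.3 kcal/mol in electronic energy between the minima at the two ends of the path at B3LYP-D3(BJ)/def2-SVP in the gas phase.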